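`N#CC[N:1]=[N+:9]=[N-:3].C[C:8]#[C:4]c1cc(F)cc(F)c1`

Let us begin with what stands on the reacting atoms. The azide `N#CC[N:1]=[N+:9]=[N-:3]` is the same in both reactions, and its N1 carries a methylene with a cyano group. The alkyne has two reacting carbons: C8 bears a methyl group in both reactions, and C4 bears the group we vary. The one change therefore sits on an atom that gains a bond. The alkyne `C[C:8]#[C:4]c1cc(F)cc(F)c1` has a 3,5-difluorophenyl ring directly on C4. The alkyne `C[C:8]#[C:4]Cc1ccccc1` has a benzyl group there, with a methylene standing between the phenyl ring and C4. Here is the full reaction of the 3,5-difluorophenyl member on our board: `N#CC[N:1]=[N+:9]=[N-:3].C[C:8]#[C:4]c1cc(F)cc(F)c1>>C[c:8]1[n:1](CC#N)[n:9][n:3][c:4]1-c1cc(F)cc(F)c1`. Two new bonds form, N1-C8 and N3-C4. The product `Cc1c(-c2cc(F)cc(F)c2)nnn1CC#N` holds a triazole ring of five atoms, and `Cc1c(Cc2ccccc2)nnn1CC#N` is its benzyl counterpart.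

What might the structures lead someone to think? One would expect the methylene of the benzyl member to insulate the phenyl ring from the triple bond. The forecaster reasoned that this alkyne would have the barrier of an unactivated internal alkyne. The forecaster expected the two fluorines to pull electron density out of a ring conjugated with the triple bond, and it reasoned that this would lower the energy of the alkyne's empty orbital. A tighter interaction with the azide's filled orbital should then lower the barrier. The forecaster concluded that the 3,5-difluorophenyl member would have the lower barrier, and it guessed a size for the gap.

The level is ωB97M-V/def2-TZVP//B3LYP-D3(BJ)/def2-SVP in the gas phase, the energies are given in electronic energy and a barrier is counted from the complex of the two partners, unless something else is named. On the direction of the effect, the blind forecast that the 3,5-difluorophenyl member would have the lower barrier does not hold: the barrier in electronic energy above the complex of the two partners at ωB97M-V/def2-TZVP//B3LYP-D3(BJ)/def2-SVP in the gas phase for the 3,5-difluorophenyl member, 25.4 kcal/mol, is higher than that for the benzyl member, 23.2 kcal/mol. The blind forecast of 2.0 kcal/mol for the gap by which the 3,5-difluorophenyl member would lie below the other, both barriers taken in electronic energy above the complex of the two partners at ωB97M-V/def2-TZVP//B3LYP-D3(BJ)/def2-SVP in the gas phase, came out 4.2 kcal/mol too large. Read from one member to the other, the barrier in electronic energy above the complex of the two partners at ωB97M-V/def2-TZVP//B3LYP-D3(BJ)/def2-SVP in the gas phase of the 3,5-difluorophenyl member lies 2.2 kcal/mol above that of the benzyl member.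

Now we turn to the transition states. For the terms we use there, the bond orders are of Wiberg's kind, in the IAO basis and the charges are IAO charges, at B3LYP-D3(BJ)/def2-SVP. We start at the atom that carries the change. N3-C4 at the transition state of the benzyl member, 2.15 Å, is shorter than that bond at the transition state of the 3,5-difluorophenyl member, 2.21 Å. Then we go to the carbon with the methyl group: N1-C8 at the transition state of the 3,5-difluorophenyl member, 2.22 Å, is shorter than that bond at the transition state of the benzyl member, 2.29 Å. Inside the benzyl member, N3-C4 at the transition state of the benzyl member, 2.15 Å, is shorter than N1-C8, 2.29 Å, and N3-C4 and N1-C8 are about equally far along at the transition state of the benzyl member. Inside the 3,5-difluorophenyl member, N1-C8 at the transition state of the 3,5-difluorophenyl member, 2.22 Å, and N3-C4, 2.21 Å, are about the same, and at the transition state of the 3,5-difluorophenyl member, N3-C4 and N1-C8 are about equally far along. Along the path as a whole, the transition state is early in both members. On the four reacting atoms, the two members are about the same in the charge on N1, the charge on N3, the charge on C8 and the charge on C4, all at the transition state. Where the step ends, the reaction energy in electronic energy between the minima at the two ends of the path at ωB97M-V/def2-TZVP//B3LYP-D3(BJ)/def2-SVP in the gas phase for the 3,5-difluorophenyl member, -68.1 kcal/mol, is higher than that for the benzyl member, -71.2 kcal/mol.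

Two further barriers are worth writing on the board. We put up a 22.0 kcal/mol barrier in electronic energy above the complex of the two partners at B3LYP-D3(BJ)/def2-SVP in the gas phase for the 3,5-difluorophenyl member. Next to it goes a 19.1 kcal/mol barrier in electronic energy above the complex of the two partners at B3LYP-D3(BJ)/def2-SVP in the gas phase for the benzyl member.

How does the N1-C8 distance at the transition state go with the barrier in this pair?

In this pair the lower barrier in electronic energy above the complex of the two partners at ωB97M-V/def2-TZVP//B3LYP-D3(BJ)/def2-SVP in the gas phase goes with the longer N1-C8 distance at the transition state.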